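Can you walk me through this step from left to right: `N#CC[C:1]#[N+:2][S-:5].CO[C@H](C)[CH:8]=[O:4]>>CO[C@H](C)[C@H:8]1[C:1](CC#N)=[N:2][S:5][O:4]1`?

Start at the reactant end, with the two partners as drawn. In `N#CC[C:1]#[N+:2][S-:5]` a cyano group sits on a methylene carbon, and that carbon is joined to C1. C1 is triply bonded to N2, N2 carries S5, and the drawing puts a plus on N2 and a minus on S5. In `CO[C@H](C)[CH:8]=[O:4]` the aldehyde carbon C8 is doubly bonded to O4, and C8 hangs on a carbon that bears a methoxy group and a methyl group.

As drawn, from left to right, this step is a 1,3-dipolar cycloaddition of a nitrile sulfide to a carbonyl group. This way round is computed here as a rival to the other one; whether partners of these two kinds take it in an experiment is not said here.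

Now compare the two sides of the drawing. Two bonds form: C1-C8 and S5-O4. C8-O4 drops to a single bond. C1-N2 is triple on the left and double on the right. The chain with the cyano group stays on C1, and the carbon with the methoxy and methyl groups stays on C8. The drawn product `CO[C@H](C)[C@@H]1OSN=C1CC#N` holds a five-membered ring.

Two conventions are needed from here on. The level is B3LYP-D3(BJ)/def2-SVP in the gas phase and the energies are given in electronic energy, unless something else is named; a barrier is counted from the complex of the two partners. The bond orders are of Wiberg's kind, in the IAO basis.

Look at the pair C1 and C8 and the pair S5 and O4, the atoms that the new bonds will join: 1% into the stretch of the path in which the bonds change, the electronic energy at B3LYP-D3(BJ)/def2-SVP in the gas phase stands at 4.2 kcal/mol above the complex of the two partners; C1-C8 is 2.61 Å long (bond order 0.05), S5-O4 is 2.84 Å long (0.04).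

Where on this stretch does the transition state lie? The transition state comes at 47% of the stretch of the path in which the bonds change.

How high does it stand? The calculation gives a barrier of 14.1 kcal/mol in electronic energy above the complex of the two partners at B3LYP-D3(BJ)/def2-SVP in the gas phase. Right beside it stands a barrier of 16.5 kcal/mol in electronic energy above the complex of the two partners at ωB97M-V/def2-TZVP//B3LYP-D3(BJ)/def2-SVP in the gas phase.

What lengths and bond orders do C1-C8 and S5-O4 have at the transition state? In the calculation, 47% into the stretch of the path in which the bonds change, the electronic energy at B3LYP-D3(BJ)/def2-SVP in the gas phase stands at 14.1 kcal/mol above the complex of the two partners; C1-C8 is 1.99 Å long (bond order 0.43), S5-O4 is 2.46 Å long (0.27).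

How far have the two forming bonds come at that point, as a share of their whole change? The two forming bonds have made 38% of their change in bond order at the transition state, on average: by that measure (under 40% early, over 60% late) it is early; where it lies on the way, in per cent of the stretch, is another measure. The path has a single stage.

Now look again at the atoms of C1-C8 and S5-O4: 99% into the stretch of the path in which the bonds change, the electronic energy at B3LYP-D3(BJ)/def2-SVP in the gas phase stands at 9.6 kcal/mol below the complex of the two partners; C1-C8 is 1.55 Å long (bond order 0.95), S5-O4 is 1.92 Å long (0.76).

Here, at 99% of that stretch the path is not yet at its end: the energy there lies 6.0 kcal/mol above the minimum at the product end of the path. The calculation finds a reaction energy of -15.6 kcal/mol in electronic energy between the minima at the two ends of the path at B3LYP-D3(BJ)/def2-SVP in the gas phase. On the same geometries the more reliable ωB97M-V/def2-TZVP gives this step a reaction energy of -28.4 kcal/mol.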